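`c1ccc([N-:7][N+:6]#[CH:3])cc1.C[C:8]#[C:1]CO`

Both reactions use the same partner, `c1ccc([N-:7][N+:6]#[CH:3])cc1`, a chain of C3, N6 and N7 with a phenyl ring on N7. Both alkynes carry a methyl group on C8. In each reaction C3-C8 and N7-C1 form, and these two new bonds close a five-membered ring, as in the hydroxymethyl member: `c1ccc([N-:7][N+:6]#[CH:3])cc1.C[C:8]#[C:1]CO>>C[c:8]1[cH:3][n:6][n:7](-c2ccccc2)[c:1]1CO`.

The one change is the group on C1: a hydroxymethyl group in `C[C:8]#[C:1]CO`, a bromine atom in `C[C:8]#[C:1]Br`. C1 is one end of the new bond N7-C1. The change sits right on a reacting atom, and C8, the other alkyne carbon, lies next to it. What does this swap do to the barrier, and what does it do at the transition state, on C1 and on the atoms around it?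

Energies are given in electronic energy at ωB97M-V/def2-TZVP//B3LYP-D3(BJ)/def2-SVP in the gas phase and a barrier is counted from the separated molecules, unless something else is named. On the barrier itself, going from the hydroxymethyl member to the bromo member raises the barrier in electronic energy above the separated molecules at ωB97M-V/def2-TZVP//B3LYP-D3(BJ)/def2-SVP in the gas phase by 4.4 kcal/mol, from 6.5 kcal/mol to 10.9 kcal/mol. For comparison, the barrier in electronic energy above the separated molecules at B3LYP-D3(BJ)/def2-SVP in the gas phase for the hydroxymethyl member, -0.7 kcal/mol, is lower than that for the bromo member, 7.3 kcal/mol.

Now the transition states, where by bond order is meant the Wiberg bond order in the IAO basis, by charge the IAO charge, at B3LYP-D3(BJ)/def2-SVP. How far has N7-C1 come, the bond that ends on the changed carbon, and how far has C3-C8 come at the other end of the alkyne? The transition state is early in both members. C3-C8 and N7-C1 are about equally far along at the transition state of the bromo member. Held against each other, the two members are about the same in the share of its change in bond order that C3-C8 has made, the share of its change in bond order that N7-C1 has made and the charge on C8, all at the transition state. The step ends at the ring product, and the reaction energy in electronic energy between the separate, relaxed molecules of the two sides at ωB97M-V/def2-TZVP//B3LYP-D3(BJ)/def2-SVP in the gas phase for the bromo member, -110.0 kcal/mol, is lower than that for the hydroxymethyl member, -108.3 kcal/mol.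

What differs lies in the charges, and the place to start is C1, the atom that carries the change. The charge on C1 at the transition state of the hydroxymethyl member, -0.04 e, is more positive than that at the transition state of the bromo member, -0.21 e. Across the new bond from C1 sits N7, and there the charge on N7 at the transition state of the hydroxymethyl member, -0.22 e, is more negative than that at the transition state of the bromo member, -0.18 e. That leaves C3, the carbon that bonds to C8. The charge on C3 at the transition state of the hydroxymethyl member, -0.10 e, is more positive than that at the transition state of the bromo member, -0.14 e.

Does the charge on C3 go along with the barrier here?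

In this pair the lower barrier in electronic energy above the separated molecules at ωB97M-V/def2-TZVP//B3LYP-D3(BJ)/def2-SVP in the gas phase goes with the less negative charge on C3 at the transition state.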